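`N=[C:4]=[N:5][CH:7]=[CH2:3].O=[CH:2]O`

Two bonds have to be made, C3-H2 and C2-C4, and one has to be broken, C2-H2. The reactants are `[CH2:3]=[CH:7][N:5]=[C:4]=N` and `O=[CH:2]O`, and the product is `[H]/N=[C:4](/[N:5]=[CH:7]\[CH3:3])[C:2](=O)O`. H2 starts on C2, the carbon of the acid, and ends on C3, the terminal carbon of the vinyl group, which becomes a methyl group. C2 keeps both its oxygens and ends up bonded to C4, the carbon between the two nitrogens. The terminal nitrogen keeps its hydrogen and its double bond to C4. In the same step, C4-N5 drops to a single bond, C7-N5 rises to a double bond and C3-C7 drops to a single bond. At the saddle point the reacting atoms C2, H2, C3, C7, N5 and C4 form a ring of six atoms.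

The saddle point and the minima on both sides were optimised at B3LYP-D3(BJ)/def2-SVP, and every other level in this paragraph is a single point on those geometries. Three questions stay open. What does the dispersion term do to the barrier of this step? What does each change of level do to it? How high is the barrier at each level? The level is B3LYP-D3(BJ)/def2-SVP in the gas phase and the energies are given in electronic energy, unless something else is named; a barrier is counted from the separated molecules.

At B3LYP-D3(BJ)/def2-SVP, in electronic energy, the D3(BJ) dispersion term lowers the barrier, counted from the separated molecules, by 6.5 kcal/mol. Turning to the single points, going from B3LYP-D3(BJ)/def2-SVP to M06-2X/def2-TZVP//B3LYP-D3(BJ)/def2-SVP, in electronic energy in the gas phase, raises the barrier, counted from the separated molecules, by 7.1 kcal/mol. Next in line, going from B3LYP-D3(BJ)/def2-SVP to ωB97M-V/def2-TZVP//B3LYP-D3(BJ)/def2-SVP, in electronic energy in the gas phase, raises the barrier, counted from the separated molecules, by 6.6 kcal/mol.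

What, then, are the barriers themselves? The level of the optimisation carries a 38.3 kcal/mol barrier in electronic energy above the separated molecules at B3LYP-D3(BJ)/def2-SVP in the gas phase. The single points on those geometries start with a 44.8 kcal/mol barrier in electronic energy above the separated molecules at B3LYP/def2-SVP//B3LYP-D3(BJ)/def2-SVP in the gas phase. Next comes a 45.4 kcal/mol barrier in electronic energy above the separated molecules at M06-2X/def2-TZVP//B3LYP-D3(BJ)/def2-SVP in the gas phase. Finally, the calculation gives a 44.9 kcal/mol barrier in electronic energy above the separated molecules at ωB97M-V/def2-TZVP//B3LYP-D3(BJ)/def2-SVP in the gas phase.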